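Read from left to right, `[CH:6]#[N+:4][CH2-:9].C[C:2](C1CC1)=[CH2:7]>>C[C@@:2]1(C2CC2)[CH2:9][N:4]=[CH:6][CH2:7]1` places one hydrogen on C6 and two hydrogens on C9, the carbon ends of the left-hand molecule, and two hydrogens on C7, while C2 carries a methyl group and a cyclopropyl group. As drawn, from left to right, this step is a 1,3-dipolar cycloaddition of a nitrile ylide to an alkene.

The nitrile ylide `[CH:6]#[N+:4][CH2-:9]` is a chain of three heavy atoms. C6 is joined to N4 by a triple bond, and N4 is joined to C9 by a single bond. N4 stands in the middle of the chain with no further substituent and carries the formal positive charge, and C9 carries the formal negative charge. The alkene `C[C:2](C1CC1)=[CH2:7]` holds its double bond between C7, a terminal methylene carbon, and C2, which bears no hydrogen. The cyclopropyl group is a three-membered ring attached to C2 through one of its carbons, and none of its bonds changes in the drawn reaction. The methyl group on C2 likewise stays as drawn.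

Two bonds form, each joining an end of the ylide to an end of the alkene. C6-C7 forms between the carbon bearing one hydrogen and the methylene carbon of the alkene. C9-C2 forms between the methylene carbon of the ylide and the carbon bearing the two substituents. C7-C2 drops to a single bond. The product `C[C@@:2]1(C2CC2)[CH2:9][N:4]=[CH:6][CH2:7]1` contains a new five-membered ring of C2, C9, N4, C6 and C7, with a carbon-nitrogen double bond between N4 and C6 and no formal charges. In this ring, C6 keeps its one hydrogen, C7 and C9 are methylene groups, and C2 is a quaternary stereocentre bearing the methyl group, the cyclopropyl group, C7 and C9.

Both barriers count from the separated molecules, at B3LYP-D3(BJ)/def2-SVP, with geometries and harmonic frequencies of that level, as ideal gases at 298.15 K and 1 atm each; in this class two molecules meet at the saddle point. From electronic to Gibbs free energy a barrier adds three changes: zero-point energy, thermal enthalpy, and entropy times minus the temperature. 7.6 kcal/mol in electronic energy, 20.7 kcal/mol in free energy: a correction of +13.1 kcal/mol. Two molecules become one unit at the saddle point, so free motion turns into vibration: the entropy term alone comes to +12.4 kcal/mol. 104 reactions of the class are counted: their median correction is +13.2 kcal/mol, and four of five run from +12.6 kcal/mol to +13.8 kcal/mol; here it lies inside that range. Adding 13.2 kcal/mol to the electronic barrier of each of these reactions gave the one in free energy to within 0.6 kcal/mol in at least four cases in five: the margin to keep. Here: 7.6 kcal/mol plus 13.2 kcal/mol makes 20.8 kcal/mol, against 20.7 kcal/mol computed: 0.1 kcal/mol apart, inside the margin.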